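In `CC[CH:7]=[N+:1]=[N-:6].C/[N:4]=[CH:9]/CC(F)F>>CC[C@H:7]1[N:1]=[N:6][N:4](C)[C@H:9]1CC(F)F` I have to make two bonds, C7-C9 and N6-N4. C7-N1 drops to a single bond. C9-N4 drops to a single bond. I check what hangs on the reacting atoms. C7 carries the ethyl group. C9 carries the difluoroethyl group. N4 carries the methyl group. The product is a ring of five atoms, running C7, N1, N6, N4, C9, with a double bond between N1 and N6. As drawn, from left to right, this step is a 1,3-dipolar cycloaddition of a diazo compound to an imine.

Both new bonds form in the same step, and at its saddle point the reacting atoms form a ring of five atoms. Now I fix the structures. The saddle point and the minima on both sides were optimised at B3LYP-D3(BJ)/def2-SVP. Every other level is a single point on those structures. I have two questions. How high is the barrier? And how far does that number depend on the level I pick?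

The level is B3LYP-D3(BJ)/def2-SVP in the gas phase, the energies are given in electronic energy and a barrier is counted from the separated molecules, unless something else is named. I begin with the geometry's own level. The calculation gives an 11.6 kcal/mol barrier at B3LYP-D3(BJ)/def2-SVP in the gas phase, in electronic energy, above the separated molecules. For the step as a whole I note a -26.8 kcal/mol reaction energy at B3LYP-D3(BJ)/def2-SVP in the gas phase, in electronic energy, between the separate, relaxed molecules of the two sides. Those two numbers are my reference, and I hold on to them.

Next in line is PBE0-D3(BJ)/def2-SVP. Here the saddle point comes with an 11.0 kcal/mol barrier at PBE0-D3(BJ)/def2-SVP//B3LYP-D3(BJ)/def2-SVP in the gas phase, in electronic energy, above the separated molecules. The step as a whole carries a -35.2 kcal/mol reaction energy at PBE0-D3(BJ)/def2-SVP//B3LYP-D3(BJ)/def2-SVP in the gas phase, in electronic energy, between the separate, relaxed molecules of the two sides. What is the shift against the geometry's own level? In electronic energy in the gas phase, the change from B3LYP-D3(BJ)/def2-SVP to PBE0-D3(BJ)/def2-SVP//B3LYP-D3(BJ)/def2-SVP moves the barrier, counted from the separated molecules, by 0.6 kcal/mol: the two values count as about the same.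

I commit to that and move on. The remaining level is ωB97X-D/def2-SVP. This single point yields a 14.1 kcal/mol barrier at ωB97X-D/def2-SVP//B3LYP-D3(BJ)/def2-SVP in the gas phase, in electronic energy, above the separated molecules. For the whole step I write down a -33.9 kcal/mol reaction energy at ωB97X-D/def2-SVP//B3LYP-D3(BJ)/def2-SVP in the gas phase, in electronic energy, between the separate, relaxed molecules of the two sides. And the shift here? In electronic energy in the gas phase, the change from B3LYP-D3(BJ)/def2-SVP to ωB97X-D/def2-SVP//B3LYP-D3(BJ)/def2-SVP raises the barrier, counted from the separated molecules, by 2.5 kcal/mol.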